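Let us look at what sits on the reacting atoms in `Cl[c:9]1o[cH:7][cH:4][cH:8]1.CC(=O)OC[CH:6]=[O:1]>>CC(=O)OC[C@H:6]1[C@H:7]2O[C@:9](Cl)([CH:8]=[CH:4]2)[O:1]1`. In the five-membered ring, C9 carries the chlorine and stands next to the ring oxygen. C7, on the other side of that oxygen, carries a hydrogen. In the other molecule, C6 is the aldehyde carbon, double-bonded to O1, and it carries the acetoxymethyl group.

Reading across to the product, we see that two bonds form: C7-C6 and C9-O1. C6-O1 drops to a single bond, C7-C4 and C8-C9 drop to single bonds, and C4-C8 rises to a double bond. C9 now carries the chlorine and two oxygens.

As drawn, from left to right, this step is a hetero-Diels-Alder reaction of a diene with a heterodienophile.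

The saddle point and the minima on both sides come from optimisation at B3LYP-D3(BJ)/def2-SVP, and every other level here is a single point on those structures. At the saddle point the reacting atoms form a ring of six atoms, and the approach is exo. So we have two questions for the board. How high is the barrier at each level? And how far does each single point stand from the geometry's own level?

We fix the convention: unless something else is named, barriers are counted from the separated molecules and given in electronic energy, in the gas phase, at B3LYP-D3(BJ)/def2-SVP. The geometry's own level gives a 20.2 kcal/mol barrier at B3LYP-D3(BJ)/def2-SVP in the gas phase, in electronic energy, above the separated molecules. The opening single point on these structures comes to a 25.3 kcal/mol barrier at B3LYP/6-31G(d)//B3LYP-D3(BJ)/def2-SVP in the gas phase, in electronic energy, above the separated molecules. Beside it on the board we write a 26.7 kcal/mol barrier at B3LYP/def2-SVP//B3LYP-D3(BJ)/def2-SVP in the gas phase, in electronic energy, above the separated molecules. The remaining single point gives a 25.1 kcal/mol barrier at ωB97X-D/def2-TZVP//B3LYP-D3(BJ)/def2-SVP in the gas phase, in electronic energy, above the separated molecules.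

Now we turn to the far end of the path, the product against the starting molecules. The geometry's own level gives a 0.2 kcal/mol reaction energy at B3LYP-D3(BJ)/def2-SVP in the gas phase, in electronic energy, between the separate, relaxed molecules of the two sides. The opening single point comes to a 6.4 kcal/mol reaction energy at B3LYP/6-31G(d)//B3LYP-D3(BJ)/def2-SVP in the gas phase, in electronic energy, between the separate, relaxed molecules of the two sides. Beside it stands an 8.2 kcal/mol reaction energy at B3LYP/def2-SVP//B3LYP-D3(BJ)/def2-SVP in the gas phase, in electronic energy, between the separate, relaxed molecules of the two sides. The remaining single point gives a 1.6 kcal/mol reaction energy at ωB97X-D/def2-TZVP//B3LYP-D3(BJ)/def2-SVP in the gas phase, in electronic energy, between the separate, relaxed molecules of the two sides.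

Back to the saddle point, and to our second question. Taking the levels in the order we used, going from B3LYP-D3(BJ)/def2-SVP to B3LYP/6-31G(d)//B3LYP-D3(BJ)/def2-SVP, in electronic energy in the gas phase, raises the barrier, counted from the separated molecules, by 5.1 kcal/mol. For the remaining single point, going from B3LYP-D3(BJ)/def2-SVP to ωB97X-D/def2-TZVP//B3LYP-D3(BJ)/def2-SVP, in electronic energy in the gas phase, raises the barrier, counted from the separated molecules, by 4.9 kcal/mol.

What number belongs to the dispersion term alone? At B3LYP-D3(BJ)/def2-SVP, in electronic energy, the D3(BJ) dispersion term lowers the barrier, counted from the separated molecules, by 6.5 kcal/mol. Outside that comparison, ωB97M-V/def2-TZVP, which benchmarks usually find more accurate, gives this step a barrier of 22.2 kcal/mol and a reaction energy of -3.4 kcal/mol on the same geometries. In electronic energy the step is therefore downhill, not uphill.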